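`[C:8](=[NH:4])=[CH2:7].[H]/N=[C:6](/C(N)=N\[H])[NH2:9]`

An amino nitrogen, N9, sits on C6 in one molecule, and a methylene end, C7, sits next to C8 in the other, in the reaction as drawn: `[C:8](=[NH:4])=[CH2:7].[H]/N=[C:6](/C(N)=N\[H])[NH2:9]>>[H]/N=[C:6](/C(N)=N\[H])[CH2:7]/[C:8](=[N:4]/[H])[NH2:9]`. A carbon-carbon bond forms, a carbon-nitrogen bond forms, a carbon-nitrogen bond breaks and a carbon-carbon double bond becomes a single bond: this pattern the step shares with the other members of its class, steps that start from two molecules, all from a public data set, all recomputed alike. The sorting looks at the changing bonds and at which of them share an atom, at nothing beyond in the molecules; the members hold up to 10 non-hydrogen atoms. One molecule, `[CH2:7]=[C:8]=[NH:4]`, is a ketenimine: three non-hydrogen atoms in a row, with C8 in the middle, double-bonded to both C7 and N4. C7 carries two hydrogens and N4 carries one. The other molecule, `[H]/N=[C:6]([NH2:9])/C(N)=N\[H]`, is two amidine units joined carbon to carbon. C6 is the carbon of one of these units: it bears the amino nitrogen N9, a double bond to an imine nitrogen with one hydrogen, and a single bond to the neighbouring amidine carbon, which has an amino group and an imine nitrogen of its own. Between these two molecules, C7-C6 and C8-N9 are the new bonds, C6-N9 breaks, and C7-C8 drops to a single bond. At the saddle point, C6, C7, C8 and N9 form a ring of four atoms, and N4 lies outside it. In the product, `[H]/[N:4]=[C:8](\[NH2:9])[CH2:7][C:6](=N\[H])/C(N)=N\[H]`, C7 is a methylene bridge between C6 and C8, and C8 now bears the amino nitrogen N9 beside N4, which makes a new amidine unit. Counted from the separated molecules: electronic energies, gas phase, geometries from B3LYP-D3(BJ)/def2-SVP throughout. The barrier of this step: 49.6 kcal/mol at M06-2X/def2-TZVP; 49.5 kcal/mol at ωB97M-V/def2-TZVP; the move, -0.1 kcal/mol. Among the 217 steps of its class computed alike the median move is -0.9 kcal/mol; between -2.0 kcal/mol and +0.2 kcal/mol lie eight of ten: this step lies inside that span. The allowance, 1.1 kcal/mol, is larger than the class's median move, -0.9 kcal/mol: on a next step of this class computed alike expect the barrier at ωB97M-V/def2-TZVP within 1.1 kcal/mol of the barrier at M06-2X/def2-TZVP with the median added, as in eight of ten or more of these steps; on a single step the median may bring the sum nearer or take it further off. With nothing added this step's barrier at M06-2X/def2-TZVP lies 0.1 kcal/mol from the one at ωB97M-V/def2-TZVP; the class's median brings it to 48.7 kcal/mol, which is 0.8 kcal/mol off: within the allowance; on this step the median added makes the miss larger, not smaller. The 217 steps counted include this step.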